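Take a look at this one: `[CH2:4]1[CH2:10][CH2:3][C@H:7]([C@H:6]([N:5]1[C:2](=[O:9])Cc1c2cc(Cl)ccc2sc1)[CH2:1]N1CCCC1)[c:8]1ccccc1`

Begin at the chlorine on the benzene half of the benzothiophene and cross to the thiophene ring with its sulfur. From the thiophene carbon beside the ring fusion, a methylene leads to the carbonyl carbon C2, which holds O9 and is bonded to N5. That makes an amide, and N5 is the nitrogen of the piperidine ring. Walk the ring from there: N5, C4, C10, C3, C7, C6, and back to N5. C4, C10 and C3 are bare methylenes. C7 holds the phenyl group through C8, and next door C6 holds C1, a methylene that ends in the nitrogen of a pyrrolidine ring. C6 and C7 are both stereocentres, and C6 is bonded directly to the amide nitrogen.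

What happens here is a piperidine ring leaving its chair. The amide tail and both ring substituents ride along on that motion. A neural network potential named OrbMol v2 provided the energies and coordinates.

The drawing leaves several things open. How do the phenyl group and the side arm stand on the ring at the start? Does an axial arm settle which chair is the lower one? What shape does the ring take on at the end of the step? How deep is the pucker along the way? Does N5 stay flat, and does the amide hold its plane about C2-N5 at the top of the path? How much energy does the step cost, and where does it end?

C8 on C7 is equatorial and C1 on C6 is axial in the starting chair. A chair with an axial group need not be the lower of the ring's two chairs. A chair lies at the start and a boat-like form at the end. In the chair the ring's puckering amplitude is 0.56 Å, at the transition state 0.57 Å, in the boat-like form 0.75 Å. In the chair the total of the bond angles around N5 is about 360°, at the saddle point 360°, in the boat-like form about 360°. The departure from flat about C2-N5 is about 0° at the saddle point.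

The potential imitates ωB97M-V with def2-TZVPD. Now for the energies of this step. Numbers mean gas-phase electronic energy, counted from the starting minimum. This step carries a barrier of 6.5 kcal/mol. The path was traced from one initial conformer. The end lies 2.3 kcal/mol above the start, leaving 4.2 kcal/mol for the reverse step. The other chair lies beyond this step and was not computed.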